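The bonds to be made in `CC(=O)[C:4](C)=[N+:6]=[N-:7].C[C:8]#[C:9]Br>>CC(=O)[C@@:4]1(C)[N:6]=[N:7][C:9](Br)=[C:8]1C` are C4-C8 and N7-C9. As drawn, from left to right, this step is a 1,3-dipolar cycloaddition of a diazo compound to an alkyne. The diazo compound `CC(=O)[C:4](C)=[N+:6]=[N-:7]` supplies three of the reacting atoms, in the chain C4, N6, N7. C4 carries a methyl group and an acetyl group and is doubly bonded to N6. N6 bears a formal positive charge and the terminal atom N7 a formal negative charge, and a double bond joins the two nitrogen atoms as drawn. The alkyne `C[C:8]#[C:9]Br` supplies the other two reacting atoms, C8 and C9, joined by a triple bond. C8 carries a methyl group and C9 carries a bromine atom, so the two ends of the alkyne differ in their substituents. The drawing joins the carbon end of the diazo compound to the methyl-bearing alkyne carbon, and the terminal nitrogen to the bromine-bearing alkyne carbon. None of the drawn bonds is lost outright. C4-N6 drops to a single bond, and C8-C9 drops from a triple to a double bond. The product `CC(=O)[C@@:4]1(C)[N:6]=[N:7][C:9](Br)=[C:8]1C` holds a new ring of five atoms, made up of C4, N6, N7, C9 and C8, and it carries no formal charges. C4 is now a stereocentre bearing the methyl group, the acetyl group, N6 and C8. C9 now bears N7 beside its bromine atom, and C8 bears C4 beside its methyl group. Gas phase, electronic energies, barriers from the separated molecules; the geometries come from B3LYP-D3(BJ)/def2-SVP. Between M06-2X/def2-TZVP and ωB97M-V/def2-TZVP this step's barrier moves by -2.3 kcal/mol: from 19.8 kcal/mol to 17.5 kcal/mol. Eight of ten of the 226 steps of its class computed alike show a move between -2.4 kcal/mol and -1.4 kcal/mol, with a median of -1.9 kcal/mol: this step lies inside that span. Add the class's median to a barrier at M06-2X/def2-TZVP: in eight of ten or more of these steps the sum lay within 0.5 kcal/mol of the barrier at ωB97M-V/def2-TZVP; on a next step of the class allow for as much. For this step the sum is 17.9 kcal/mol and the barrier at ωB97M-V/def2-TZVP 17.5 kcal/mol: 0.4 kcal/mol apart, within the allowance.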